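`C[SiH:1](C)[CH2:6]/[CH:8]=[CH:4]/c1cccc([N+](=O)[O-])c1>>C[SiH:1](C)[C@H:4](c1cccc([N+](=O)[O-])c1)[CH:8]=[CH2:6]`

`C/[CH:4]=[CH:8]/[CH2:6][SiH:1](C)C>>C[C@@H:4]([CH:8]=[CH2:6])[SiH:1](C)C`

Taken from left to right as drawn, the one reaction is a 1,3-silyl shift of an allylsilane and so is the other.

The single change between the two structures is the group on C4: the 3-nitrophenyl member carries a 3-nitrophenyl ring there, and the methyl member carries a methyl group. On the left-hand side of each reaction stands an allylsilane, in which a silyl group with two methyl groups and one hydrogen on Si1 is attached to the end of a three-carbon chain made up of C6, C8 and C4. On the right-hand side stands an isomer with the same three carbons and the silyl group on C4. Si1-C4 is the new bond, and Si1-C6 is lost. C6-C8, a single bond on the left-hand side, is a double bond on the right-hand side, which makes C6 a terminal methylene carbon. C8-C4, a double bond on the left-hand side, is a single bond on the right-hand side. The varied group sits directly on C4, an atom whose bonds change, on both sides of both reactions. On the left-hand side, C6 and C8 stand between that carbon and Si1. On the right-hand side, C4 bears Si1, C8, one hydrogen and the varied group, and each product is drawn as a single enantiomer. The nitro group of the 3-nitrophenyl member stands on the ring, meta to the ring carbon bonded to C4.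

The same structures, those optimised in the gas phase, are used in both media; one definition serves both members: right-hand side less left-hand side, taken between the reactant and the product, each at its lowest located minimum; only the medium changes; the reaction energies stay electronic and at B3LYP-D3(BJ)/def2-SVP; reaction energies are ranked with their signs, the more negative being the lower, and not ranked at 1.0 kcal/mol or less apart.

For the reaction energy in the gas phase the calculation returns 5.5 kcal/mol for the 3-nitrophenyl member and 3.6 kcal/mol for the methyl member, so that the methyl member lies 1.9 kcal/mol lower.

In a conductor-like polarizable continuum model of acetonitrile, 5.4 kcal/mol is computed as the reaction energy of the 3-nitrophenyl member, 3.6 kcal/mol as that of the methyl member: the methyl member is lower in reaction energy by 1.8 kcal/mol.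

Run the methyl member's reaction forwards and the 3-nitrophenyl member's backwards, on paper: the energy of that exchange is the methyl member's reaction energy less the 3-nitrophenyl member's.

From the gas phase to the conductor-like model of acetonitrile, -0.1 kcal/mol is the shift of the 3-nitrophenyl member's reaction energy and 0.0 kcal/mol that of the methyl member's; the difference reads -1.9 kcal/mol in the gas phase and -1.8 kcal/mol in the conductor-like model of acetonitrile and so changes by 0.1 kcal/mol.

For 241 pairs from 183 reactions of the class, the median shift of a reaction energy is 0.1 kcal/mol in size, the median change of a difference 0.2 kcal/mol; eight in ten differences change by 0.5 kcal/mol or less; a lower member is named in the gas phase in 133 pairs; in the conductor-like model of acetonitrile that member stays lower in 122, gives way in none, and the call is too close in 11; that count includes this pair.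

For a pair of the class that was not counted, the difference in the conductor-like model of acetonitrile can be put equal to the one in the gas phase, a rule that is off by 0.5 kcal/mol or less eight times out of ten; in 122 of the 133 ranked pairs the lower member stays the same; in this class one reaction energy alone shifts no more than a difference changes: 0.1 kcal/mol against 0.2 kcal/mol in the median; the accuracy of the continuum model is not what these counts test.

This pair: a change of 0.1 kcal/mol in the difference, within the 0.5 kcal/mol that covers eight pairs in ten; in the gas phase as in the conductor-like model of acetonitrile, the lower reaction energy belongs to the methyl member.

How often such an estimate holds was counted on some computed cases of the class; for further cases it may hold less often.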